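A: Here is the drawing: `O1C(C)(C)Cc2c(C(N)=O)[c:3](sc2C1(C)C)[NH:4][C:5](=[O:7])[c:6]1[nH]nc[cH:2]1`. Begin at the ring oxygen, flanked by two carbons that each carry a pair of methyl groups.

B: That oxygen ring shares an edge with a thiophene, and the thiophene sulfur leads to C3. The ring carbon beside C3 bears a primary carboxamide.

A: C3 is bonded to N4, which carries H4. N4 is bonded to C5, the carbonyl carbon with O7, and C5 is bonded to C6 of a pyrazole ring, with C2 next door to C6. The moving part is C5-N4.

B: The motion is a turn about the bond from carbon to nitrogen in an N-aryl amide.

A: What else moves? The group joined through C3-N4 turns as well.

B: H4 and C3 trade places: H4 is on the side of O7 in the first minimum, C3 in the second minimum.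

A: OrbMol v2 (a neural network potential) gave the coordinates and energies. First, though, comes the blind forecast.

B: The forecaster took C5-N4 for an amide bond held by donation from the nitrogen lone pair into the carbonyl at O7, and reckoned that turning it would cost chiefly lost resonance. The start looked like the strained form, with C3 pressed toward the pyrazole ring and both rings forced to twist, which placed it high. The end looked like the ordinary form, with both rings lying almost flat, O7 near the ring sulfur, and H4 free to keep an internal hydrogen bond to the carbonyl of the ring carboxamide. Relieved crowding and those added contacts led the forecaster to call the change clearly downhill, by more than in a simple amide. For the barrier, the forecaster began from an ordinary secondary amide counted from its favoured form, trimmed that a little for the electron-poor thienyl group competing for the lone pair, and then took off the height of the start. At the saddle the forecaster pictured the lone pair cut off from the carbonyl and the nitrogen pyramidalised, with C5-N4 stretching.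

A: Barriers start from the starting minimum, in gas-phase electronic energy.

B: The computation shows an 8.7 kcal/mol barrier.

A: One initial conformer stands behind the barrier.

B: The guess for the barrier, 12.0 kcal/mol, lay 3.3 kcal/mol too high. The tally adds 18.4 kcal/mol for the reverse step.

A: The second minimum sits 9.7 kcal/mol below the first. The guess for the end minus the start, -7.0 kcal/mol, lay 2.7 kcal/mol too high.

B: What happens along the axis? C5-N4 runs from 1.37 Å in the first minimum to 1.43 Å at the transition state and to 1.36 Å in the second minimum. For the axis at the transition state the guess, 1.43 Å, equals what was computed.

A: The potential was fitted to ωB97M-V with def2-TZVPD.

B: How do the torsions run? The torsion angle O7-C5-N4-H4 is about 20° in the first minimum, 68° in the transition structure and about 180° in the second minimum. The torsion O7-C5-N4-C3 goes from about -170° in the first minimum to -67° at the saddle point and to about 0° in the second minimum.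

A: Just one of the two paths over the top was followed.

B: At the saddle point H4 and C3 straddle the carbonyl plane and lean toward O7. The total of the bond angles around N4 reads about 345° at the saddle point, against 360° in the first minimum and 360° in the second minimum.

A: C5-O7 runs from 1.22 Å in the first minimum to 1.20 Å at the saddle and to 1.22 Å in the second minimum. The twist about C5-C6 (zero when flat) goes from about 20° in the first minimum to about 0° in the transition state and to about 0° in the second minimum.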